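Look at the groups around the reacting atoms in this drawing: `O=[C:9]1[C@H:8]2[CH:5]=[CH:11][C@@:2](C(F)(F)F)([O:7]1)[C:10](CO)=[CH:6]2>>O=[C:9]=[O:7].OC[c:10]1[c:2](C(F)(F)F)[cH:11][cH:5][cH:8][cH:6]1`. The trifluoromethyl group sits on C2, and C2 also carries the ring oxygen O7. Right next to C2 stands C10, which bears a hydroxymethyl group and is drawn double to C6. At the other end of the molecule, C8 bears one hydrogen, and its neighbour C9 is a carbonyl carbon, joined to C8 on one side and to O7 on the other. C5, C11 and C6 each carry one hydrogen and no other group. The step drawn here, read from left to right, is a retro-Diels-Alder loss of carbon dioxide from the bicyclic adduct of a 2-pyrone and an alkyne.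

What do you have in the reactant, `O=[C:9]1[O:7][C@:2]2(C(F)(F)F)[CH:11]=[CH:5][C@H:8]1[CH:6]=[C:10]2CO`? Two carbons, C2 and C8, are the bridgeheads, and three bridges run between them: C9 with O7, C5 with C11, and C6 with C10. Each of the two carbon bridges holds a drawn double bond. The six carbons C2, C11, C5, C8, C6 and C10 form a six-membered ring, and the bridge of C9 and O7 spans it.

Which bonds go? Two bonds break, C8-C9 and C2-O7, one at each bridgehead. C8-C9 joins two carbons; C2-O7 joins a carbon and an oxygen. Note how the two bridgeheads differ as drawn: C2 carries the trifluoromethyl group, C8 a hydrogen. No new bond between separate atoms is drawn in this step.

What leaves? The bridge of C9 and O7 departs as carbon dioxide, `O=[C:9]=[O:7]`, and C9 keeps its carbonyl oxygen. O7-C9 rises to a double bond.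

And what stays? The six-membered ring stays, as the benzene ring of `OC[c:10]1[cH:6][cH:8][cH:5][cH:11][c:2]1C(F)(F)F`. C8-C5, C8-C6, C11-C2 and C2-C10, drawn single in the reactant, gain double-bond character as ring bonds of the benzene. C5-C11 and C6-C10, drawn double in the reactant, end as ring bonds of that same benzene. In the product the trifluoromethyl group stands on C2 and the hydroxymethyl group on C10, on neighbouring ring atoms, just as they stood in the reactant, and C8 still bears its hydrogen.

A bond's progress is the share made of its change in Wiberg bond order from end to end of the path; the energies, electronic, in the gas phase, at B3LYP-D3(BJ)/def2-SVP, count from the minimum at the reactant end of the path. The step has a barrier of 15.7 kcal/mol and a reaction energy of -55.1 kcal/mol. At the saddle point C8-C9 measures 1.75 Å (bond order 0.64) and C2-O7 measures 1.91 Å (bond order 0.45). On the mean the two breaking bonds have come 40% of their way at the saddle point; the 372 steps of its class computed alike show a median of 39%, eight of ten between 36% and 41%: this step lies at the upper edge of that span, within a point of its end. These steps split at their median reaction energy, -53.4 kcal/mol: the more downhill half has its saddle points at a median of 39%, the other half at 39%: within a point of each other: in this class the two halves do not part; this step is of the more downhill half. Three classes computed alike, in the order of their median reaction energies, each with that median and with the median of how far the bonds have come at its saddle points: this step's class, 372 steps: -53.4 kcal/mol, 39%; a 1,3-dipolar cycloaddition of a nitrone to an imine, 72 steps: -11.8 kcal/mol, 44%; a 1,5-electrocyclisation of a vinyldiazo compound to a 3H-pyrazole, 81 steps: -4.2 kcal/mol, 41%. In 0 of every 100 steps of this step's class the bond that stands in C8-C9's place is further along at the saddle point than the one in C2-O7's, in 83 the other way round; in 17 the two are level or no call can be made; in this step C2-O7 is the further along. A next step of this step's class has 3 points to allow for around the class's median: eight of ten or more of its steps keep within that. At the more reliable ωB97M-V/def2-TZVP the median reaction energy for the 1,5-electrocyclisation of a vinyldiazo compound to a 3H-pyrazole would be about -11 kcal/mol in place of -4.2 kcal/mol.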